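Question: what happens along the path of `Clc1ccc([N:5]=[N+:3]=[N-:6])cc1.C[Se][CH:2]=[CH2:9]>>C[Se][C@H:2]1[N:6]=[N:3][N:5](c2ccc(Cl)cc2)[CH2:9]1`, where does its transition state lie, and how high is its barrier?

Two bonds have to be made, N5-C9 and N6-C2, and the drawing shows none that breaks outright. Read off the labels, N5 is the azide nitrogen that carries the chlorophenyl ring, N3 is the central nitrogen and N6 is the terminal one. On the other partner, C2 carries the selenium atom with its methyl group, and C9 is the methylene end of the double bond. The azide enters through N5 and N6, the alkene through C2 and C9. N5 therefore joins the methylene end C9, and the terminal N6 joins C2, the carbon that bears selenium. As drawn, C9-C2 drops to a single bond, and N5-N3 drops to a single bond. The product is a ring of five atoms, three nitrogens and two carbons. In it, C2 is bonded to selenium, N6, C9 and one hydrogen.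

As drawn, from left to right, this step is a 1,3-dipolar cycloaddition of an azide to an alkene.

Throughout this answer, the level is B3LYP-D3(BJ)/def2-SVP in the gas phase, the energies are given in electronic energy and a barrier is counted from the complex of the two partners, unless something else is named. Likewise, by bond order is meant the Wiberg bond order in the IAO basis, by charge the IAO charge.

Where does the transition state lie? The transition state is reached at 45% of the stretch of the path in which the bonds change. How far have the two new bonds come there? The two forming bonds have made 35% of their change in bond order at the transition state, on average: by that measure (under 40% early, over 60% late) it is early; where it lies on the way, in per cent of the stretch, is another measure. How high is that saddle point? The calculation gives a barrier that comes to 21.3 kcal/mol in electronic energy above the complex of the two partners at B3LYP-D3(BJ)/def2-SVP in the gas phase. The same structure carries a barrier that comes to 25.3 kcal/mol in electronic energy above the complex of the two partners at ωB97M-V/def2-TZVP//B3LYP-D3(BJ)/def2-SVP in the gas phase.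

At the next point of the path the atoms to watch are N5 and C9, then N6 and C2. Once 51% of the stretch of the path in which the bonds change lies behind, the electronic energy at B3LYP-D3(BJ)/def2-SVP in the gas phase has come to 20.8 kcal/mol above the complex of the two partners; N5-C9 measures 2.05 Å (bond order 0.43), N6-C2 measures 2.09 Å (0.44). Do N5-C9 and N6-C2 change together or one after the other? Along the path N6-C2 and N5-C9 change together. Where does each of them reach the middle of its change? N5-C9 reaches half of its change at 56% of the stretch of the path in which the bonds change, and N6-C2 reaches half of its change at 56% of that stretch.

Further along, the atoms to look at are again N5, C9, N6 and C2. Once 100% of the stretch of the path in which the bonds change lies behind, the electronic energy at B3LYP-D3(BJ)/def2-SVP in the gas phase has come to 12.8 kcal/mol below the complex of the two partners; N5-C9 measures 1.56 Å (bond order 0.92), N6-C2 measures 1.55 Å (0.96). The path goes on beyond the point at 100% of that stretch: the energy there is still 8.6 kcal/mol above the minimum at the product end of the path. The step ends with a reaction energy that comes to -21.4 kcal/mol in electronic energy between the minima at the two ends of the path at B3LYP-D3(BJ)/def2-SVP in the gas phase.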